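What sits on the reacting atoms of `C1CC1[N+:6](=[CH2:5])[O-:3].FC(F)(F)[CH:4]=[CH2:1]>>FC(F)(F)[C@H:4]1[CH2:5][N:6](C2CC2)[O:3][CH2:1]1`? N6 carries a cyclopropyl group and O3, C5 is a bare methylene end, C4 carries the trifluoromethyl group, and C1 is a second methylene end. The step drawn here, read from left to right, is a 1,3-dipolar cycloaddition of a nitrone to an alkene. Partner A is `[CH2:5]=[N+:6]([O-:3])C1CC1`, which bears O3, C5 and N6, and partner B is `[CH2:1]=[CH:4]C(F)(F)F`, which bears C1 and C4.

Which bonds have to change? Two bonds form, C5-C4 and O3-C1. C5-N6 drops to a single bond. C4-C1 drops to a single bond. N6-O3 is drawn single on both sides, so the drawing alone says nothing about it. The product `FC(F)(F)[C@@H]1CON(C2CC2)C1` has a ring of five atoms.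

What would one look for from these structures alone? The forecaster reasoned that the trifluoromethyl group on C4 would hold back the carbon-carbon bond. It expected C5-C4 to stand longer than O3-C1 at the transition state, and it guessed a length for each. It judged O3 to be the nucleophilic end and C1 the cleaner electrophilic site, so it expected O3-C1 to be further along than C5-C4. The forecaster judged the alkene deactivated but not strongly polarized, and it guessed a barrier from that, counted from the complex of the two partners.

A saddle point needs checking before anything is read from it. The optimised structure has a single imaginary frequency of 384i cm-1. Its shape is endo, with the trifluoromethyl group as the reference group. How long are the forming bonds at this point? The calculation finds C5-C4 at 2.15 Å and O3-C1 at 2.04 Å at the transition state. The forecast of 2.30 Å for C5-C4 is 0.15 Å longer than the calculated value and counts as a hit. The forecast of 2.10 Å for O3-C1 is 0.06 Å longer than the calculated value and counts as a hit. How much is still missing? The finished ring has C5-C4 measuring 1.55 Å at the product end of the path and O3-C1 measuring 1.43 Å.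

Lengths of different bonds are hard to set side by side, and a second measure is needed. Charges are IAO charges and bond orders are Wiberg bond orders in the IAO basis, at B3LYP-D3(BJ)/def2-SVP. Which of the two forming bonds has come further? C5-C4 stands at 41% of its change in bond order at the transition state, and O3-C1 stands at 41% of its change in bond order. The blind forecast that O3-C1 would be further along than C5-C4 at the transition state does not hold: C5-C4 and O3-C1 are about equally far along at the transition state. The step has a synchronicity of 1.00 at the transition state. What of C5-N6, C4-C1 and N6-O3 at that same point? The saddle point has a bond order of 1.36 for C5-N6 at the transition state, a bond order of 1.47 for C4-C1 and a bond order of 1.21 for N6-O3. Where between the two ends of the path does this structure lie? The transition state is central, and along the path the bonds change in one stage.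

Which pairing of frontier orbitals has the narrower gap? The gap from the HOMO of partner B to the LUMO of partner A at B3LYP-D3(BJ)/def2-SVP, 7.7 eV, is larger than the gap from the HOMO of partner A to the LUMO of partner B at B3LYP-D3(BJ)/def2-SVP, 5.3 eV.

Only now comes the energy. How high is the climb, and does the answer stay put from one method to the next? The level is ωB97M-V/def2-TZVP//B3LYP-D3(BJ)/def2-SVP in the gas phase, the energies are given in electronic energy and a barrier is counted from the complex of the two partners, unless something else is named. Keeping the structures of the saddle point and of the minima on both sides as B3LYP-D3(BJ)/def2-SVP gave them, the barrier in electronic energy above the complex of the two partners in the gas phase is 12.3 kcal/mol at B3LYP-D3(BJ)/def2-SVP, 15.1 kcal/mol at B3LYP-D3(BJ)/def2-TZVP, 16.1 kcal/mol at M06-2X/def2-TZVP, 15.7 kcal/mol at ωB97X-D/6-311+G(d,p) and 15.4 kcal/mol at ωB97M-V/def2-TZVP. The blind forecast of 14.0 kcal/mol for the barrier in electronic energy above the complex of the two partners at ωB97M-V/def2-TZVP//B3LYP-D3(BJ)/def2-SVP in the gas phase lies 1.4 kcal/mol under the calculated value and counts as a hit.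

Where does the step end? The path closes with a -26.1 kcal/mol reaction energy between the minima at the two ends of the path, in electronic energy at ωB97M-V/def2-TZVP//B3LYP-D3(BJ)/def2-SVP in the gas phase.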